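In the reactant `CC(C)[C:8]1=[CH:7][CH:5]=[CH:4][C@H:1]1[B:9](C)C`, a dimethylboryl group is bonded to C1, the one ring carbon that carries four single bonds: to boron B9, to a hydrogen, to C4 and to C8. The ring has five members, C1, C4, C5, C7 and C8. Its two double bonds are C4-C5 and C7-C8, joined through the single bond C5-C7. Both ring neighbours of C1 are double-bond carbons, and they differ in what they carry: C8 bears the isopropyl group, while C4 bears a hydrogen. C5 and C7 each bear a hydrogen as well. Boron B9 has three bonds, two to methyl groups and one to C1, and the molecule carries no formal charge.

The product is drawn as `CC(C)[C:8]1=[CH:1][C@H:4]([B:9](C)C)[CH:5]=[CH:7]1`. Set side by side, the two drawings show the same five ring atoms linked in the same order, with the isopropyl group still on C8. The boryl group now stands on C4, which has become the ring carbon with four single bonds, and C1 has become a double-bond carbon with one hydrogen. One bond to boron breaks and one forms: B9-C1 breaks and B9-C4 forms. C4 is the ring neighbour of C1 that lacks the isopropyl group, so boron passes across one ring bond to the adjacent carbon. The double bonds are redrawn as well, and in the product they are C1-C8 and C5-C7. C8 thus stays a double-bond carbon, with C7 as its partner in the reactant and C1 as its partner in the product. C1 in the reactant and C4 in the product are each drawn as a stereocentre. What is treated here is this one step, with one saddle point between the two structures. How high is that saddle point?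

Energies are electronic, at B3LYP-D3(BJ)/def2-SVP; the barrier is counted from the minimum at the reactant end of the path; each number in a solvent rests on single points at the gas-phase geometries and is set against the gas phase; 0.5 kcal/mol or less counts as about the same. The calculation gives the shift a barrier of 3.6 kcal/mol in the gas phase. In the conductor-like model acetonitrile raises the barrier by 0.2 kcal/mol and toluene raises it by 0.1 kcal/mol: both count as about the same as in the gas phase. In SMD acetonitrile raises the barrier by 0.2 kcal/mol and toluene raises it by 0.1 kcal/mol: both count as about the same as in the gas phase. For each solvent the two continuum models, the conductor-like one and SMD, give barriers within 0.5 kcal/mol of each other. By charge is meant the IAO charge. The labelled atoms are, as drawn, the ring carbons C1, C4, C5, C7 and C8 and the boron B9; at them B9-C4 forms, B9-C1 breaks, C1-C8 and C5-C7 rise to double bonds, and C4-C5 and C7-C8 drop to single bonds. The labelled atoms bear about as much charge, whatever its sign, at the transition state as at the reactant end of the path. In every 100 steps computed alike whose labelled atoms bear about as much charge, signs aside, at the transition state, acetonitrile in the conductor-like model lowers the barrier in 46, raises it in 18 and leaves it about the same in 36: this step belongs to the 36 with about the same barrier; in SMD acetonitrile leaves this step's barrier about the same.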